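Read as drawn, `C[C-:2]=[N+:4]=[C:1](C)C` carries a formal negative charge on C2 and a formal positive charge on N4. C2 bears one methyl group and is joined to N4; on the other side of N4 stands C1, which bears two methyl groups. The second molecule, `[CH4:3]`, is methane, of which one carbon-hydrogen bond, C3-H3, takes part. In the product `C[C:2](=[N:4][CH:1](C)C)[CH3:3]` both formal charges are gone: C2 holds two methyl groups and a double bond to N4, and C1 has become an isopropyl carbon bearing the former H3.

The bookkeeping is then short. C3-H3 breaks. C3-C2 forms at one terminus of the three-atom unit, and C1-H3 forms at the other. C1-N4 drops to a single bond. All of this is written as one reaction step, `C[C-:2]=[N+:4]=[C:1](C)C.[CH4:3]>>C[C:2](=[N:4][CH:1](C)C)[CH3:3]`, in which methane is split across C2 and C1.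

The saddle point and the minima on both sides of it were optimised at B3LYP-D3(BJ)/def2-SVP; every other level discussed below is a single point on those structures. Two questions are open. How high is the barrier for cleaving a bond of methane in this way? And by how much does the number differ among these levels, for this one saddle point?

A convention comes first: barriers are counted from the separated molecules; unless something else is named they are given in electronic energy, in the gas phase, at B3LYP-D3(BJ)/def2-SVP.

The dispersion term can be isolated within the level of the geometry: at B3LYP-D3(BJ)/def2-SVP, in electronic energy, the D3(BJ) dispersion term lowers the barrier, counted from the separated molecules, by 4.2 kcal/mol. Turning to the first of the two levels with the triple-zeta basis set, going from B3LYP-D3(BJ)/def2-SVP to M06-2X/def2-TZVP//B3LYP-D3(BJ)/def2-SVP, in electronic energy in the gas phase, raises the barrier, counted from the separated molecules, by 3.6 kcal/mol. For the second of them, going from B3LYP-D3(BJ)/def2-SVP to ωB97M-V/def2-TZVP//B3LYP-D3(BJ)/def2-SVP, in electronic energy in the gas phase, raises the barrier, counted from the separated molecules, by 2.2 kcal/mol.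

What remains are the barriers themselves, which answer the question of height separately for each level: with the saddle point and the minima on both sides kept as optimised at B3LYP-D3(BJ)/def2-SVP, the barrier in electronic energy above the separated molecules in the gas phase comes to 39.9 kcal/mol at B3LYP-D3(BJ)/def2-SVP, 44.2 kcal/mol at B3LYP/def2-SVP, 43.6 kcal/mol at M06-2X/def2-TZVP and 42.2 kcal/mol at ωB97M-V/def2-TZVP.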